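How high is the barrier that this ester's ring must cross as it moves? The structure in question is `CCN(CC)[CH2:1][C@@H:7]1[CH2:3][CH2:2][C@H:6]([C:8](=O)Oc2ccc3nc(S(N)(=O)=O)sc3c2)[CH2:5][CH2:4]1`. The ring runs C7-C4-C5-C6-C2-C3, with C3 bonded back to C7, and these atoms make up the moving part. C7 carries a diethylaminomethyl arm through C1, its nitrogen standing one carbon away from the ring. C6 carries the ester through C8, whose single-bonded oxygen leads to a benzothiazole bearing a sulfonamide group. No bond forms or breaks: this is a cyclohexane ring leaving its chair. C1 on C7 is axial and C8 on C6 is equatorial in the starting chair. The path starts from this chair, which need not be the lower one. The origin of the energies and geometries is a neural network potential, OrbMol v2. A forecast came first, made from the structure and the motion alone, with no energy in hand.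

The forecaster took the substituents on the opposite carbons C7 and C6 to be cis and judged that the starting chair already carried some strain. In that reading, the bulky arm on C7 pressed against the axial hydrogens on C5 and C2, while the ester on C6 sat comfortably. Working from the figures for a bare cyclohexane ring, the forecaster reasoned that flattening one end of the ring would splay the arm outward and relieve its crowding, which would lower the barrier a little. The end point was expected to fall somewhat further, since a twist-boat could place both substituents in pseudo-equatorial or isoclinal positions with no flagpole clash. The forecaster also allowed that the arm might fold to turn the nitrogen lone pair towards the electron-poor C8, though at too long a range to count for much. The aromatic sulfonamide end was set aside as too remote to play a role beyond slightly tuning the ester. The forecast settled on a barrier somewhat under that of the bare ring and an end point also beneath the bare ring's value.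

The calculation followed the ring along its path, with the arm on C7 and the ester on C6 carried along. The two minima are a chair and a boat-like form. In the chair the total pucker of the ring is 0.57 Å, at the saddle point 0.56 Å, in the boat-like form 0.69 Å. The zero is the starting minimum, with gas-phase electronic energy. On this path the ring crosses a barrier of 9.2 kcal/mol. The path began from a single initial conformer. The guess for the barrier, 9.5 kcal/mol, ended up 0.3 kcal/mol too high. The potential was fitted to ωB97M-V in def2-TZVPD. The step ends 6.0 kcal/mol above its start, and the boat-like form faces 3.2 kcal/mol for the reverse step. For end minus start the forecast stood at 4.2 kcal/mol, 1.8 kcal/mol too low. The step ends short of the other chair, which was not computed.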